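`n1c(sc2CNCCc12)C(=O)Nc1[c:7]([c:2]([cH:5]cc1)-[c:1]1[c:10](c(cc[cH:3]1)OC)[F:4])[Cl:6]`

The part that moves is the bond C2-C1, the link between two benzene rings in this molecule: `n1c(sc2CNCCc12)C(=O)Nc1[c:7]([c:2]([cH:5]cc1)-[c:1]1[c:10](c(cc[cH:3]1)OC)[F:4])[Cl:6]`. The step is a rotation around the bond that joins two aromatic rings, through the plane. No bond forms or breaks, and the start and the end are drawn alike. The ring holding C2 also carries an amide nitrogen on the carbon beside C7, and that amide leads to a thiazole fused to a saturated ring containing a nitrogen. The ring holding C1 carries a methoxy group on the carbon beside C10. A neural network potential named OrbMol v2 supplied both energies and geometries.

The forecaster, given only the drawing and the motion, took this route through the plane as the kinder of the two available, as it kept the halogens on opposite sides, whereas the other route would press chlorine against fluorine. It judged that chlorine meeting the hydrogen on C3 would carry most of the strain, chlorine being large and the contact very short once the rings lay flat. Fluorine meeting the hydrogen on C5 was thought to add only a modest penalty, perhaps softened by electrostatic attraction. The forecaster allowed the rings some relief through wider angles at the central bond, a longer bond and a chlorine bent outward. It then reasoned that neighbouring groups would stiffen this relief, the amide nitrogen holding the chlorine and the methoxy group restraining the fluorine, which should push the barrier up a little. Regained conjugation between the rings was counted as a small offset to the strain. From this balance it settled on a barrier, and on a strongly twisted start set by halogen repulsion against weak conjugation.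

Around C2-C1, C10 bears a fluorine, C3 bears a hydrogen, C7 bears a chlorine and C5 bears a hydrogen. At the top C7 faces C3 and C5 faces C10. A second flat form, C7 beside C10, was left out. The twist about C2-C1 goes from about 65° through 0° at the top to about 65°. The torsion angle C7-C2-C1-C10 measures 180° at the top. The reading at the top then turns to the two edges of the ring pair. On the edge where C7 faces C3, the closest contact at the top is Cl6···H3 at 2.21 Å, and on the edge where C5 faces C10, the closest contact at the top is H5···F4 at 1.88 Å. At the top C2-C1 measures 1.51 Å; it is 1.49 Å at the outset and 1.49 Å at the finish. The angle C5-C2-C1 reads 119° at the top, against 120° at the outset and 119° at the finish.

Barriers start from the starting form, as gas-phase electronic energy, unless said otherwise. The computation gives a barrier of 13.7 kcal/mol in electronic energy. The path started from a single initial conformer. The same path carries a barrier of 14.8 kcal/mol in free energy at 298 K, low modes treated after Grimme. The end lies at 0.0 kcal/mol in electronic energy against the start, which counts as level, and in free energy at 298 K, the end minus the start is 0.1 kcal/mol. The potential was trained to match ωB97M-V/def2-TZVPD. The two values of the forecast can now be read against these results: the guess for the barrier in electronic energy, 8.5 kcal/mol, lay 5.2 kcal/mol too low, and the guess for the twist at the start, 62°, lay about 3° too narrow.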